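On seeing the two molecules, the forecaster thought of a dipolar cycloaddition in which a three-atom unit would add across a triple bond in a single event. As drawn, the reaction is `[CH2:3]=[N+:5]=[N-:4].CC[C:2]#[C:7]C(=O)OC>>CC[C:2]1=[C:7](C(=O)OC)[N:4]=[N:5][CH2:3]1`. Partner A is `[CH2:3]=[N+:5]=[N-:4]`, which bears C3, N4 and N5, and partner B is `CC[C:2]#[C:7]C(=O)OC`, which bears C2 and C7. Two new bonds appear in the drawn product: C3-C2 forms and N4-C7 forms. The product `CC[C:2]1=[C:7](C(=O)OC)[N:4]=[N:5][CH2:3]1` is drawn with a ring of five atoms. The ester group stands on C7 and the ethyl group on C2.

The forecaster reasoned that the ester group would pull electron density toward itself and that the ethyl group would act as a mild donor. It reasoned that the carbon end of the three-atom unit should be its nucleophilic and more reactive terminus. The forecaster concluded that the bond from this carbon should be the more advanced one at the saddle point, and that the bond from nitrogen should still be the longer of the two. For the barrier, the forecaster argued that a dipole of this kind should react readily with an alkyne bearing an ester group. It expected the ethyl group beside the forming carbon-carbon bond to add some cost, and it expected the bending of the alkyne away from linearity to add some too. The barrier should then be low to moderate in the forecaster's view. With so little to climb, the forecaster expected an early transition state whose forming bonds would still be long.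

The geometry of the saddle point comes first. The reacting atoms form a ring of five atoms there. The optimised structure has C3-C2 at 2.15 Å at the transition state. On this carbon-carbon distance, the forecast of 2.20 Å for C3-C2 came out 0.05 Å too long, which counts as a hit. For reference, the same contact ends as C3-C2 at 1.49 Å at the product end of the path. The second contact is that between nitrogen and the ester-bearing carbon, and the saddle point shows N4-C7 at 2.49 Å at the transition state. The forecast of 2.55 Å for N4-C7 came out 0.06 Å too long, which counts as a hit. The closed ring has N4-C7 at 1.43 Å at the product end of the path.

How far have the bonds come at this geometry? A convention is needed for the answer: bond orders are Wiberg bond orders in the IAO basis and charges are IAO charges, at B3LYP-D3(BJ)/def2-SVP. By that measure, the bond order of C3-C2 at the transition state, 0.35, is larger than that of N4-C7, 0.18. In terms of progress, C3-C2 has made 34% of its change in bond order at the transition state, and N4-C7 has made 17% of its change in bond order. The bonds that are already present in the two reactants can be followed in the same way. The former triple bond appears as C2-C7 with a bond order of 2.44 at the transition state, and the dinitrogen unit as N5-N4 with a bond order of 2.35. Over the whole course, along the path the bonds change in one stage, and along the path N4-C7 lags behind C3-C2. On average the two forming bonds stand at 25% of their change in bond order at the transition state. Regarding the place of the saddle point on the path, the blind forecast that the transition state would be early holds: the saddle point is early.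

Electrons also move between the two molecules. In the frontier orbitals, the gap from the HOMO of partner A to the LUMO of partner B at B3LYP-D3(BJ)/def2-SVP, 5.1 eV, is smaller than the gap from the HOMO of partner B to the LUMO of partner A at B3LYP-D3(BJ)/def2-SVP, 6.0 eV. At the saddle point partner A has given up 0.17 e of charge at the transition state, and partner B has taken up 0.17 e of charge at the transition state.

What remains is the energy. The convention is this: unless something else is named, an energy here is an electronic energy at ωB97M-V/def2-TZVP on geometries from B3LYP-D3(BJ)/def2-SVP in the gas phase, and a barrier is counted from the separated molecules. The barrier can be split into the cost of deforming each molecule and what the deformed molecules recover from one another. In that analysis, the 14.1 kcal/mol of electronic energy to distort partner A, the 9.9 kcal/mol of electronic energy to distort partner B and the electronic interaction energy of -13.5 kcal/mol between them add up to the barrier of 10.5 kcal/mol in electronic energy above the separated molecules at B3LYP-D3(BJ)/def2-SVP in the gas phase. Between the two deformation costs, the electronic distortion energy of partner B at B3LYP-D3(BJ)/def2-SVP in the gas phase, 9.9 kcal/mol, is smaller than that of partner A, 14.1 kcal/mol. The surroundings of the two molecules can be changed while the geometries stay as they are. In one such test, going from the gas phase to the SMD (solvation model based on density) continuum model of acetonitrile at B3LYP-D3(BJ)/def2-SVP, in electronic energy, lowers the barrier, counted from the separated molecules, by 1.6 kcal/mol. In a second test, going from the gas phase to the SMD (solvation model based on density) continuum model of toluene at B3LYP-D3(BJ)/def2-SVP, in electronic energy, moves the barrier, counted from the separated molecules, by 0.6 kcal/mol, which counts as about the same. The ring closure itself comes with a -58.9 kcal/mol reaction energy in electronic energy between the separate, relaxed molecules of the two sides at ωB97M-V/def2-TZVP//B3LYP-D3(BJ)/def2-SVP in the gas phase. For the height of the saddle point the calculation finds a barrier in electronic energy above the separated molecules at ωB97M-V/def2-TZVP//B3LYP-D3(BJ)/def2-SVP in the gas phase that comes to 13.6 kcal/mol. As to that height, the blind forecast of 12.0 kcal/mol for the barrier in electronic energy above the separated molecules at ωB97M-V/def2-TZVP//B3LYP-D3(BJ)/def2-SVP in the gas phase came out 1.6 kcal/mol too low, which counts as a hit.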